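`CCC[NH2+:5][BH3-:3].C[C:6](CF)=[O:8]>>CCC[NH:5][BH2:3].C[C@H:6](CF)[OH:8]`

`C1CC1[NH2+:5][BH3-:3].C[C:6](CF)=[O:8]>>C1CC1[NH:5][BH2:3].C[C@@H:6](CF)[OH:8]`

As drawn, from left to right, either reaction is a transfer of two hydrogens from an amine borane to a carbonyl group.

The propyl member and the cyclopropyl member share the same ketone and the same boron-nitrogen core. In the ketone, carbonyl carbon C6 carries a methyl group and a fluoromethyl group and is double-bonded to O8. In the amine borane, N5 is formally positive and holds H5, a second hydrogen and one carbon group. B3 is formally negative and holds H3 and two further hydrogens, and it is bonded to N5.

The bond changes are the same in both members. Two bonds form, H5-O8 and H3-C6; two break, H5-N5 and B3-H3. C6-O8 drops to a single bond.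

The one group that changes is that carbon group: the propyl member has an open chain of three carbons, the cyclopropyl member a three-membered carbon ring. In each member it stands directly on N5, an atom that loses a bond, and its own carbons take no part in the drawn bond changes.

The products are an alcohol and a neutral boron-nitrogen molecule. In the alcohol, C6 holds the former H3, the methyl group, the fluoromethyl group and O8, which carries the former H5. C6 is a stereocentre there, drawn with opposite handedness in the two members; the two drawn alcohols are mirror images, but the hand is arbitrary, as each reaction gives both enantiomers. In the other product, N5 keeps one hydrogen and its carbon group, and B3 keeps two hydrogens.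

The two barriers have one kind of zero: the separated molecules; the kind of energy and the medium stay the same throughout: electronic energy, in the gas phase; each structure is the one optimised at B3LYP-D3(BJ)/def2-SVP, whatever the level of its energy; at 1.0 kcal/mol or less a gap counts as too close to call.

For the propyl member the barrier at M06-2X/def2-TZVP is 4.9 kcal/mol, for the cyclopropyl member it is 2.9 kcal/mol; the gap is 2.0 kcal/mol, and the lower barrier is the cyclopropyl member's.

The propyl member comes to a barrier of 6.6 kcal/mol at ωB97M-V/def2-TZVP, the cyclopropyl member to one of 4.7 kcal/mol: the cyclopropyl member has the lower one, by 1.9 kcal/mol.

Going from M06-2X/def2-TZVP to ωB97M-V/def2-TZVP, the barrier of the propyl member moves by +1.7 kcal/mol, that of the cyclopropyl member by +1.8 kcal/mol; the gap between the two, counted as the cyclopropyl member's barrier less the propyl member's, changes from -2.0 kcal/mol to -1.9 kcal/mol, by 0.1 kcal/mol.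

For the 85 pairs counted in this class, which 88 reactions make up, a single barrier moves by a median of 1.9 kcal/mol, the gap of a pair by a median of 0.2 kcal/mol, signs left aside; eight of ten gaps keep within 0.3 kcal/mol; 49 of the pairs have a gap that is called at M06-2X/def2-TZVP: at ωB97M-V/def2-TZVP the order is kept in 48 of these, turned round in none and too close to call in 1; this pair is among those counted.

Where a further pair of the class comes in, what the gap is at M06-2X/def2-TZVP serves as the estimate at ωB97M-V/def2-TZVP, and 0.3 kcal/mol is what eight of ten keep within; against a gap's 0.2 kcal/mol, a barrier's own median move is 1.9 kcal/mol: twice as much or more; how true either level is lies outside these numbers.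

The gap of this pair moves by 0.1 kcal/mol, which lies within the 0.3 kcal/mol of eight in ten; the pair's order holds: the cyclopropyl member has the lower barrier at M06-2X/def2-TZVP and at ωB97M-V/def2-TZVP.

How often such an estimate holds was counted on some computed cases of the class; for further cases it may hold less often.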